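Start at the reacting end, identical in all five members. In `O=Cc1ccc([C:3]#[N+:6][S-:2])cc1.Br[C:7]#[CH:1]>>O=Cc1ccc(-[c:3]2[n:6][s:2][cH:1][c:7]2Br)cc1` the aryl molecule reacts through the chain C3, N6, S2: C3 carries the aryl ring, N6 stands in the middle with a formal plus charge, and S2 sits at the tip with a formal minus charge and no other neighbour. The other molecule, `[CH:1]#[C:7]Br`, has bromine on C7 and hydrogen on C1. One reacting carbon on each side therefore carries a substituent from the start, and C1 carries only its hydrogen.

Two bonds form, C3-C7 and S2-C1. C3-N6 and C7-C1 are drawn as triple bonds on the left of the arrow and stand inside the ring on the right. The ring in the drawn product has five atoms, with the bromine and the aryl ring on neighbouring carbons.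

What varies is one group on the aryl ring, para to the ring carbon attached to C3. That group touches none of the reacting atoms; the aryl ring lies between it and the chain. Sorting by the atom that joins the group to the ring gives three sets. Three members put a carbonyl carbon directly on the ring: formyl in `O=Cc1ccc(C#[N+][S-])cc1`, trifluoroacetyl in `O=C(c1ccc(C#[N+][S-])cc1)C(F)(F)F` and propanoyl in `CCC(=O)c1ccc(C#[N+][S-])cc1`. Within that set, the carbonyl carbon carries hydrogen, a trifluoromethyl group or an ethyl group. The methoxycarbonyloxy member, `COC(=O)Oc1ccc(C#[N+][S-])cc1`, joins through oxygen, with that oxygen between the ring and the carbonyl carbon. The cyclopropyl member, `[S-][N+]#Cc1ccc(C2CC2)cc1`, has a three-membered carbon ring attached directly, and this is the one structure of the five with no carbonyl group.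

Open questions, for later me. How high is the barrier in each set? Does the reaction energy change from member to member along with it? How long are the two new bonds at the saddle point, and has one of them come further than the other?

Barriers now. Energies are given in electronic energy at ωB97M-V/def2-TZVP//B3LYP-D3(BJ)/def2-SVP in the gas phase, unless something else is named, and a barrier is counted from the separated molecules.

Take the formyl and trifluoroacetyl structures as a pair, each with a carbonyl carbon on the ring: the barrier in electronic energy above the separated molecules at ωB97M-V/def2-TZVP//B3LYP-D3(BJ)/def2-SVP in the gas phase for the formyl member, 10.9 kcal/mol, and that for the trifluoroacetyl member, 10.8 kcal/mol, are about the same. Over to the three-membered ring, where the cyclopropyl structure has a barrier of 11.2 kcal/mol in electronic energy above the separated molecules at ωB97M-V/def2-TZVP//B3LYP-D3(BJ)/def2-SVP in the gas phase for the cyclopropyl member. The propanoyl and methoxycarbonyloxy structures go side by side, carbon-joined against oxygen-joined: the barrier in electronic energy above the separated molecules at ωB97M-V/def2-TZVP//B3LYP-D3(BJ)/def2-SVP in the gas phase for the propanoyl member, 12.2 kcal/mol, and that for the methoxycarbonyloxy member, 11.2 kcal/mol, are about the same. For all five, the calculation finds a range of 1.4 kcal/mol between the lowest and the highest value of the barrier in electronic energy above the separated molecules at ωB97M-V/def2-TZVP//B3LYP-D3(BJ)/def2-SVP in the gas phase in the series.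

Next quantity: the reaction energy, going through the members in the same sequence. Starting from the formyl structure, the five-membered ring closes with a reaction energy for the formyl member of -91.4 kcal/mol in electronic energy between the separate, relaxed molecules of the two sides at ωB97M-V/def2-TZVP//B3LYP-D3(BJ)/def2-SVP in the gas phase. The trifluoroacetyl structure comes with a reaction energy for the trifluoroacetyl member of -92.1 kcal/mol in electronic energy between the separate, relaxed molecules of the two sides at ωB97M-V/def2-TZVP//B3LYP-D3(BJ)/def2-SVP in the gas phase. Swapping in the cyclopropyl group brings a reaction energy for the cyclopropyl member of -89.2 kcal/mol in electronic energy between the separate, relaxed molecules of the two sides at ωB97M-V/def2-TZVP//B3LYP-D3(BJ)/def2-SVP in the gas phase. On the propanoyl structure there is a reaction energy for the propanoyl member of -90.9 kcal/mol in electronic energy between the separate, relaxed molecules of the two sides at ωB97M-V/def2-TZVP//B3LYP-D3(BJ)/def2-SVP in the gas phase. The methoxycarbonyloxy structure closes the list with a reaction energy for the methoxycarbonyloxy member of -90.6 kcal/mol in electronic energy between the separate, relaxed molecules of the two sides at ωB97M-V/def2-TZVP//B3LYP-D3(BJ)/def2-SVP in the gas phase.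

Then the geometry of the saddle point. How long are the two new bonds there? The optimised structures have 2.39 Å for C3-C7 and 2.67 Å for S2-C1 at the transition state of the formyl member and 2.39 Å for C3-C7 and 2.67 Å for S2-C1 at the transition state of the trifluoroacetyl member. With the three-membered ring in place there are 2.39 Å for C3-C7 and 2.66 Å for S2-C1 at the transition state of the cyclopropyl member. The remaining pair has 2.38 Å for C3-C7 and 2.66 Å for S2-C1 at the transition state of the propanoyl member and 2.39 Å for C3-C7 and 2.66 Å for S2-C1 at the transition state of the methoxycarbonyloxy member.

Distances alone leave open how far each bond has come, and that needs a measure of its own. By bond order is meant the Wiberg bond order in the IAO basis, at B3LYP-D3(BJ)/def2-SVP. Formyl again as the starting case: on average the two forming bonds stand at 19% of their change in bond order at the transition state of the formyl member. The cyclopropyl structure is the one to check against it: on average the two forming bonds stand at 19% of their change in bond order at the transition state of the cyclopropyl member.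

Does either new bond get there ahead of the other? S2-C1 and C3-C7 are about equally far along at the transition state of the formyl member. Checking the cyclopropyl structure too, at the transition state of the cyclopropyl member, S2-C1 and C3-C7 are about equally far along.

How evenly do the two bonds change across the series? The calculation has a synchronicity of 0.90 at the transition state of the formyl member, a synchronicity of 0.90 at the transition state of the trifluoroacetyl member and a synchronicity of 0.89 at the transition state of the cyclopropyl member. For the other two structures it has a synchronicity of 0.90 at the transition state of the propanoyl member and a synchronicity of 0.90 at the transition state of the methoxycarbonyloxy member.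

Last open point: where on the path does the saddle point lie? The transition state is early in all five members.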